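`C[C@@:2]12[C@@H](CC#N)C[C@@H:7]([CH:6]=[N:8]1)[N:4]=[N:9]2`

Do C2-N9 and N4-C7 both have to break in `C[C@@:2]12[C@@H](CC#N)C[C@@H:7]([CH:6]=[N:8]1)[N:4]=[N:9]2>>C[C:2]1=[N:8][CH:6]=[CH:7]C[C@@H]1CC#N.[N:4]#[N:9]`, and what else changes among the labelled atoms?

As drawn, from left to right, this step is a retro-Diels-Alder loss of dinitrogen from the bicyclic adduct of an azine and an alkene.

Both do: C2-N9 breaks and N4-C7 breaks, and the drawing shows no bond between atoms that are unconnected on the left. Start with the molecule on the left, `C[C@:2]12[N:8]=[CH:6][C@H:7](C[C@@H]1CC#N)[N:4]=[N:9]2`. Its two bridgehead carbons, C2 and C7, are joined by three bridges of two atoms each. One bridge is N9 and N4, linked by a double bond; another is N8 and C6, also linked by a double bond; the third is a pair of ring carbons. C2 carries a methyl group, and its neighbour in the carbon bridge carries a cyanomethyl group. C7 and C6 each carry one hydrogen.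

The right side has two molecules. One is dinitrogen, `[N:4]#[N:9]`, in which N9-N4 is a triple bond. The other is `C[C:2]1=[N:8][CH:6]=[CH:7]C[C@@H]1CC#N`, a six-membered ring of five carbons and N8. In that ring, C2-N8 rises to a double bond, C6-N8 drops to a single bond, and C7-C6 rises to a double bond.

Electronic energies in the gas phase are used throughout; both levels are run on one set of geometries, from B3LYP-D3(BJ)/def2-SVP; reaction energies are differences between the separate, relaxed molecules of the two sides.

The reaction energy of this step is -37.8 kcal/mol at B3LYP/def2-SVP, -32.5 kcal/mol at B3LYP-D3(BJ)/def2-SVP, a shift of +5.3 kcal/mol.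

For this class (538 counted steps), the median shift is +5.4 kcal/mol and eight of ten fall between +4.8 kcal/mol and +5.9 kcal/mol; this step, one of those counted, lies inside that span.

For a further step in this class, the class's rule gives that step's reaction energy at B3LYP-D3(BJ)/def2-SVP as the one at B3LYP/def2-SVP plus 5.4 kcal/mol, allowing 0.6 kcal/mol, that span's farthest reach from its median; what the margin covers is the shift's spread among the counted steps, not the error of either level.

For this step the rule yields -37.8 kcal/mol plus 5.4 kcal/mol, that is -32.4 kcal/mol; at B3LYP-D3(BJ)/def2-SVP the calculation gives -32.5 kcal/mol; the difference, 0.1 kcal/mol, is inside the margin.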